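`C[C:6]1(C)[CH:5]=[C:3](c2ccc([N+](=O)[O-])cc2)[CH:1]=[CH:7][S:2]1`

Two methyl groups sit on C6, the ring carbon bonded to S2; C5 next to it bears one hydrogen, and C3 next along bears a para-nitrophenyl group: `C[C:6]1(C)[CH:5]=[C:3](c2ccc([N+](=O)[O-])cc2)[CH:1]=[CH:7][S:2]1>>C[C:6](C)=[CH:5]/[C:3](c1ccc([N+](=O)[O-])cc1)=[CH:1]\[CH:7]=[S:2]`. The step drawn here, read from left to right, is a six-electron ring opening of a 2H-thiopyran, in which the bond from sulfur to the saturated ring carbon breaks, to an open-chain thiocarbonyl compound with a cis middle double bond. The reactant is a six-membered ring with one sulfur atom in it, and C6 is its one saturated ring atom. The ring has a double bond between C5 and C3 and another between C1 and C7, with a single bond joining C3 to C1. C1 and C7 each bear one hydrogen, and S2 bears no group beyond its two ring bonds, to C6 and C7. The nitro group stands para to C3 on the benzene ring. S2-C6 breaks, and the ring opens between these two atoms. Along the chain, C6-C5 rises to a double bond, C5-C3 drops to a single bond, C3-C1 rises to a double bond, C1-C7 drops to a single bond, and S2-C7 rises to a double bond. The product is an open chain with three double bonds: S2 now bears C7 alone, as a terminal thiocarbonyl sulfur, and C6 is now an alkene carbon carrying its two methyl groups. In this class one molecule passes through the saddle point; level, geometries and harmonic frequencies: B3LYP-D3(BJ)/def2-SVP, gas phase; both barriers count from the reactant at its lowest located minimum. No vibration is ever at rest; what all of them keep at absolute zero is the zero-point energy, and its change enters the barrier. This step's barrier is 21.9 kcal/mol in electronic energy and 20.5 kcal/mol with zero-point energy: a correction of -1.4 kcal/mol. The class is counted over 53 steps: their median correction is -1.4 kcal/mol, and four in five of them fall between -1.5 kcal/mol and -1.2 kcal/mol; the step told here lies inside that range. A margin of 0.2 kcal/mol around the electronic barrier less 1.4 kcal/mol took in at least four in five of these steps: keep it for a further step. Checked on this step itself: 20.5 kcal/mol from the rule, 20.5 kcal/mol from the calculation, a distance of 0.0 kcal/mol, inside the margin. B3LYP-D3(BJ)/def2-SVP puts this step's electronic barrier too low: on the same geometries ωB97M-V/def2-TZVP gives 30.3 kcal/mol.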